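`CNC(=O)[C:1]([N:4](C)[CH2:6][CH:5]=[CH2:2])=[CH2:8]`

Let us start with the groups on the board. C1 carries an amide carbonyl and a double bond to the methylene end C8. Next to C1 sits N4, which bears a methyl group and an allyl chain running through C6 and C5 to the terminal C2. We draw the whole step like this: `CNC(=O)[C:1]([N:4](C)[CH2:6][CH:5]=[CH2:2])=[CH2:8]>>CNC(=O)/[C:1](=[N:4]/C)[CH2:8][CH2:2][CH:5]=[CH2:6]`.

The step drawn here, read from left to right, is a Claisen-type [3,3]-sigmatropic rearrangement of an allyl vinyl or allyl aryl ether, sulfide or amine.

As drawn, C8-C2 forms and N4-C6 breaks. C1-N4 rises to a double bond, C6-C5 rises to a double bond, C8-C1 drops to a single bond, and C5-C2 drops to a single bond. The reacting atoms make a ring of six atoms, and the transition state we are discussing is a boat.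

What height should we write down? The forecaster reasoned that the amide carbonyl on C1 would pull density out of the enamine and that the methyl on N4 would push density in. It reasoned that this push-pull character should make the shift easier than the parent all-carbon version. The forecaster expected the N4-C6 bond to be weak and to loosen readily. It mistakenly reasoned that the carbonyl should hold negative character developing on C1, but any such charge from that loosening falls on N4 and C8, the ends of the aza-allyl unit. The forecaster judged that the boat should suffer from repulsion between the central atoms and from eclipsing of the two fragments. It concluded that the barrier should sit at the upper end of what such a shift needs.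

The forecaster expected the step to run clearly downhill. It reasoned that a carbon-nitrogen double bond and a carbon-carbon single bond should repay the carbon-carbon double bond and carbon-nitrogen single bond given up. It expected the new imine to be conjugated with the amide carbonyl. It thought the nitrogen lone pair would stop competing with the amide.

What follows is electronic energy at ωB97M-V/def2-TZVP on geometries from B3LYP-D3(BJ)/def2-SVP in the gas phase wherever nothing else is named, with each barrier counted from the reactant at its lowest located minimum.

The calculation places our saddle point at a barrier of 43.3 kcal/mol in electronic energy above the reactant at its lowest located minimum at ωB97M-V/def2-TZVP//B3LYP-D3(BJ)/def2-SVP in the gas phase. The blind forecast of 30.0 kcal/mol for the barrier in electronic energy above the reactant at its lowest located minimum at ωB97M-V/def2-TZVP//B3LYP-D3(BJ)/def2-SVP in the gas phase was 13.3 kcal/mol too low.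

Where else can we start the count? The path itself offers a second start, with a barrier of 40.6 kcal/mol in electronic energy above the minimum at the reactant end of the path at ωB97M-V/def2-TZVP//B3LYP-D3(BJ)/def2-SVP in the gas phase.

Now we keep the structures and change the method. Keeping the structures of the saddle point and of the minima on both sides as B3LYP-D3(BJ)/def2-SVP gave them, the barrier in electronic energy above the reactant at its lowest located minimum in the gas phase is 37.1 kcal/mol at B3LYP-D3(BJ)/def2-SVP, 43.0 kcal/mol at M06-2X/6-31G(d), 43.1 kcal/mol at M06-2X/def2-TZVP, 45.8 kcal/mol at ωB97X-D/def2-SVP and 43.3 kcal/mol at ωB97M-V/def2-TZVP.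

We can also take the comparisons one at a time. For our first comparison, in electronic energy in the gas phase, the change from B3LYP-D3(BJ)/def2-SVP to M06-2X/6-31G(d)//B3LYP-D3(BJ)/def2-SVP raises the barrier, counted from the reactant at its lowest located minimum, by 5.9 kcal/mol. For our second, in electronic energy in the gas phase, the change from B3LYP-D3(BJ)/def2-SVP to M06-2X/def2-TZVP//B3LYP-D3(BJ)/def2-SVP raises the barrier, counted from the reactant at its lowest located minimum, by 6.0 kcal/mol. Then for our third, in electronic energy in the gas phase, the change from B3LYP-D3(BJ)/def2-SVP to ωB97X-D/def2-SVP//B3LYP-D3(BJ)/def2-SVP raises the barrier, counted from the reactant at its lowest located minimum, by 8.7 kcal/mol.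

So where does the step lead? The step comes with a reaction energy of -13.0 kcal/mol in electronic energy between the minima at the two ends of the path at ωB97M-V/def2-TZVP//B3LYP-D3(BJ)/def2-SVP in the gas phase. We also have a reaction energy of -12.3 kcal/mol in electronic energy between the minima at the two ends of the path at B3LYP-D3(BJ)/def2-SVP in the gas phase. We add a reaction energy of -10.4 kcal/mol in electronic energy between the separate, relaxed molecules of the two sides at ωB97M-V/def2-TZVP//B3LYP-D3(BJ)/def2-SVP in the gas phase. Turning to that balance, the blind forecast of -14.0 kcal/mol for the reaction energy in electronic energy between the separate, relaxed molecules of the two sides at ωB97M-V/def2-TZVP//B3LYP-D3(BJ)/def2-SVP in the gas phase was 3.6 kcal/mol too low.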